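An aldehyde group sits directly on the carbon-carbon double bond of one molecule, and an ethoxy group sits directly on the carbon-carbon double bond of the other, in the reaction `[CH2:5]=[CH:6][CH:8]=[O:9].CCO[CH:3]=[CH2:7]>>CCO[C@H:3]1[CH2:5][CH:6]=[CH:8][O:9][CH2:7]1`. As drawn, from left to right, this step is a hetero-Diels-Alder reaction of a heterodiene with an alkene. The heterodiene is propenal, `[CH2:5]=[CH:6][CH:8]=[O:9]`: its four-atom chain runs from the methylene end C5 through C6 and the aldehyde carbon C8 to the oxygen O9, with double bonds at C5-C6 and C8-O9 and a single bond at C6-C8. The alkene is ethyl vinyl ether, `CCO[CH:3]=[CH2:7]`: C3 bears the ethoxy oxygen and one hydrogen, and C7 is a methylene end with two hydrogens. Neither molecule holds a ring or a stereocentre. The labels pair the ends of the chain with the two alkene carbons: C5 is joined to C3, the carbon with the ethoxy group, and O9 is joined to C7. Two bonds form, C5-C3 and O9-C7. C5-C6, C8-O9 and C3-C7 each drop to a single bond, and C6-C8 rises to a double bond. The product is a dihydropyran, a six-membered ring of five carbons and one oxygen; O9 now stands between C8 and C7, and C3 bears the ethoxy group, one hydrogen, C5 and C7. C3 is a stereocentre, drawn with one configuration. The saddle point of this step is exo, and there the reacting atoms form a ring of six atoms. Gas phase, electronic energies, barriers from the separated molecules; the geometries come from B3LYP-D3(BJ)/def2-SVP. +1.1 kcal/mol: by so much this step's barrier moves from M06-2X/def2-TZVP, 32.7 kcal/mol, to ωB97M-V/def2-TZVP, 33.8 kcal/mol. Of its class 153 steps are computed alike: for them that move has a median of +0.4 kcal/mol, and eight of ten lie between 0.0 kcal/mol and +0.8 kcal/mol: this step lies over the upper end of that span. Between M06-2X/def2-TZVP and ωB97M-V/def2-TZVP the class's median move is small, +0.4 kcal/mol: on a next step of this class computed alike it is the allowance that counts: 0.4 kcal/mol around the barrier at M06-2X/def2-TZVP with the median added, as in eight of ten or more of these steps. For this step the sum did not come within the allowance: 33.1 kcal/mol, 0.7 kcal/mol from its barrier at ωB97M-V/def2-TZVP.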